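Reading the drawing: `FC(F)(F)[C@@:3]1(N(N=C(c2c(cccc2F)F)[CH2:7]1)C(=O)Cc1ccccc1)[O:6][C:5](C)=[O:4]>>[OH:4][C:5](C)=[O:6].c1c(F)c(-c2[cH:7][c:3](n(n2)C(=O)Cc2ccccc2)C(F)(F)F)c(cc1)F`. The reactant is built on a five-membered ring holding two neighbouring nitrogens. C3 carries the acetate through O6, a trifluoromethyl group, and a ring nitrogen bearing an acyl group. C7, its ring neighbour, carries H7 and a second hydrogen, and it sits next to the ring carbon that bears the difluorophenyl group and a double bond to the other nitrogen. In the acetate, C5 is double-bonded to O4 and single-bonded to O6.

As drawn, the step is a loss of acetic acid from an acetate.

To get from left to right, O4-H7 forms, O6-C3 breaks and C7-H7 breaks. C5-O4 becomes single, C5-O6 rises to a double bond, and C3-C7 gains double-bond character.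

What should all this cost? The forecaster reasoned that the trifluoromethyl group would disfavour positive charge at C3 and raise the barrier. The forecaster thought the lone pair on the ring nitrogen could help at C3. The hydrogens on C7 should be acidified by the neighbouring imine-type carbon and the electron-poor ring. The pyrazole ring developing in the step should give some relief as well. The forecaster judged that these effects would partly offset the trifluoromethyl penalty.

For the moving hydrogen, the forecaster reasoned that a carboxylate-like oxygen would accept H7 from an activated carbon. H7 should then sit near the middle, slightly closer to oxygen.

Now the geometry. The calculated structures place O6-C3 at 1.41 Å at the path's start and C7-H7 at 1.09 Å at the reactant end. Next come 1.35 Å for O4-H7 and 1.96 Å for O6-C3 and 1.27 Å for C7-H7 at the transition state. The forecast of 1.28 Å for O4-H7 proved 0.07 Å too short. As for the carbon partner of H7, the guess of 1.33 Å for C7-H7 lay 0.06 Å too long. The acetic acid on the right carries an O4-H7 length of 0.97 Å in the path's last minimum.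

How far has each bond changed at the transition state? The bond orders are of Wiberg's kind, from GFN2-xTB. Around H7 stand an O4-H7 bond order of 0.31 in the transition structure and a C7-H7 bond order of 0.51. Around C5 the computation yields a C5-O4 bond order of 1.45 and a C5-O6 bond order of 1.43. On the ring carbons there are an O6-C3 bond order of 0.34 and a C3-C7 bond order of 1.15.

How high is the climb?

A neural network potential named OrbMol v2 supplied both geometries and energies. The potential was trained to match ωB97M-V/def2-TZVPD. The electronic energies were corrected by a small network trained on related steps at the potential's target DFT level.

The measure is gas-phase electronic energy, from the minimum on the reactant side. The calculation finds an activation barrier of 39.3 kcal/mol. The blind forecast of 37.0 kcal/mol for the barrier lay 2.3 kcal/mol too low. For the step as a whole there is a -9.8 kcal/mol reaction energy between the minima at either end, the products staying together as one complex. The path started from a single initial conformer. The electronic energies contain no zero-point energy, and a hydrogen moves in this step.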